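`C1COC([C:6]#[N+:1][S-:3])O1.c1coc([C:7]#[N:8])n1`

I start with what stays put. Both reactions use the same partner, `[S-:3][N+:1]#[C:6]C1OCCO1`. In it, C6 is joined to N1, N1 is joined to S3, and C6 carries a ring with two oxygen atoms. Both reactions also use a cyano group, C7 triple-bonded to N8. I write out one of the two reactions in full: `C1COC([C:6]#[N+:1][S-:3])O1.c1coc([C:7]#[N:8])n1>>c1coc(-[c:7]2[s:3][n:1][c:6](C3OCCO3)[n:8]2)n1`. Two bonds form in each reaction: C6-N8 and S3-C7. The product has a new five-membered ring, built from one sulfur, two nitrogens and two carbons. That much is common ground.

Now the one change. One cyano partner is `[N:8]#[C:7]c1ncco1`, with an oxazol-2-yl group. The other is `[N:8]#[C:7]C(F)(F)F`, with a trifluoromethyl group. Each group sits on C7. C7 is an atom that takes on a new bond, S3-C7. The varied group therefore stands directly on the reacting centre, and I fix that before going on.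

Two questions are open. What does this swap do to the barrier? What do the two saddle points look like, side by side?

I take the barrier now. Unless something else is named, barriers are counted from the separated molecules and given in electronic energy, in the gas phase, at ωB97M-V/def2-TZVP//B3LYP-D3(BJ)/def2-SVP. For the swap on C7, from the trifluoromethyl member to the oxazol-2-yl member the barrier in electronic energy above the separated molecules at ωB97M-V/def2-TZVP//B3LYP-D3(BJ)/def2-SVP in the gas phase goes up by 2.1 kcal/mol, from 0.0 kcal/mol to 2.1 kcal/mol.

Next, the saddle points, one bond at a time. The bond to ask about is S3-C7, on the carbon that carries the group. Then comes C6-N8, which reaches the nitrogen of that same cyano group. The bond orders are of Wiberg's kind, in the IAO basis, at B3LYP-D3(BJ)/def2-SVP. How long is each of these bonds in the two members, and how far has each come? The two members are about the same in the C6-N8 distance, the S3-C7 distance, the share of its change in bond order that C6-N8 has made and the share of its change in bond order that S3-C7 has made, all at the transition state.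

I note that and move along the path. Where does the saddle point stand between the two ends? The transition state is early in both members.

Then I go to the far end of the step, the finished ring. Where does each member come out? The reaction energy in electronic energy between the separate, relaxed molecules of the two sides at ωB97M-V/def2-TZVP//B3LYP-D3(BJ)/def2-SVP in the gas phase for the trifluoromethyl member, -68.4 kcal/mol, is lower than that for the oxazol-2-yl member, -66.6 kcal/mol.

One more look remains, at the two barriers at the level of the geometries. There, the barrier in electronic energy above the separated molecules at B3LYP-D3(BJ)/def2-SVP in the gas phase for the trifluoromethyl member, -3.2 kcal/mol, is lower than that for the oxazol-2-yl member, -1.3 kcal/mol.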